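In this case the forecaster could see the structures, the bonds that change, the level of theory, the medium and what was asked of it. It could see no number of the calculation: no energy, no length and no bond order. The step as drawn is `c1c(ccc([C@H:4]([O:6][C:7](=[O:5])C)[CH2:8]CC(O)=O)c1)OCc1ccccc1>>[OH:5][C:7](C)=[O:6].c1cccc(COc2ccc(cc2)/[CH:4]=[CH:8]/CC(O)=O)c1`. The reaction is a loss of acetic acid from an acetate. In the reactant, O6 links C7 of the acetate to C4. C4 also carries an aryl ring with a benzyloxy group in the para position, and it is bonded to C8. C8 carries H8 and a side chain that ends in a carboxylic acid group. Between the two sides of the equation, O5-H8 forms, while O6-C4 and C8-H8 break. C7-O5 turns into a single bond, C7-O6 rises to a double bond and C4-C8 becomes double. One product is acetic acid, and the other is an alkene with the aryl ring on C4 and the acid chain on C8.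

The forecaster pictured a concerted thermal elimination, with O5 reaching back to take H8 from C8. It reasoned that the transition state would be polar. It expected cationic character on the benzylic carbon C4 and anionic character on the acetate. The forecaster argued that the aryl ring and its para oxygen would stabilize that charge, and it expected a barrier below that of an unactivated secondary acetate. It judged that charge separation would remain costly in the gas phase. The forecaster assumed that the carboxylic acid chain would play no direct role. It thought that little entropy would be lost at the transition state, and it expected a free energy barrier close to the electronic one. The forecaster reasoned that cleavage of O6-C4 should be further advanced than transfer of H8. It expected H8 to sit closer to C8 than to O5, with C8-H8 stretched and O5-H8 long.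

The origin of energies and geometries is OrbMol v2, a neural network potential. The potential was fitted to ωB97M-V/def2-TZVPD. Every electronic energy includes a correction from a small network taught on similar steps at the potential's target DFT level. The measure is gas-phase free energy (Grimme's treatment of low modes, at 298 K and 1 atm), from the path's first minimum. Overall, this reaction has an energy of reaction of 3.9 kcal/mol between the path's two minima, where the products stay together as one complex. This step carries a barrier that comes to 40.7 kcal/mol. The blind guess of 38.0 kcal/mol for the barrier lies 2.7 kcal/mol under the calculated value. One initial conformer stands behind the barrier.

The Wiberg bond orders come from GFN2-xTB. For the three bonds that form or break, the computation shows O6-C4 with a bond order of 0.22 in the transition structure, C8-H8 with a bond order of 0.52 and O5-H8 with a bond order of 0.30. Around C7 and between C4 and C8, the same structure has C7-O5 with a bond order of 1.41, C7-O6 with a bond order of 1.51 and C4-C8 with a bond order of 1.32.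

Distances complete the description. The carbon-oxygen bond at C4 spans O6-C4 at 1.46 Å at the path's start and O6-C4 at 2.15 Å in the transition state. The bond between carbon and the migrating hydrogen appears as C8-H8 at 1.09 Å at the reactant end of the path and C8-H8 at 1.26 Å at the saddle. The guess of 1.27 Å for C8-H8 is 0.01 Å longer than the calculated value. The new bond to hydrogen stands as O5-H8 at 1.39 Å in the transition state and O5-H8 at 0.98 Å at the end of the path. The blind forecast of 1.37 Å for O5-H8 in the transition structure is 0.02 Å shorter than the calculated value. Thermal terms stem from the potential without the correction.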